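`[H]/N=[C:1](/[N:7]=[C:3]=N)[O:8]C`

Four atoms, C1, N7, C3 and O8, make up the ring of reacting atoms at the saddle point of this step: `[H]/N=[C:1](/[N:7]=[C:3]=N)[O:8]C>>[H]/N=[C:3](\[N:7]=[C:1]=N)[O:8]C`. A class here gathers steps in which the same bonds change; in this step a carbon-oxygen bond forms, a carbon-oxygen bond breaks, a carbon-nitrogen single bond becomes a double bond and a carbon-nitrogen double bond becomes a single bond; its fellow members are steps that start from one molecule, from a public data set, recomputed here. For the class it counts which bonds change and which of them share an atom, nothing else in the molecule; no member has more than 9 non-hydrogen atoms.

What is the reactant? It is an open chain of three nitrogen atoms alternating with two carbon atoms, C1 and C3, with N7 at the middle of the chain and a methoxy group on C1.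

What does each carbon bear? C1 bears an imine nitrogen with one hydrogen, a single bond to N7, and O8 of the methoxy group. C3 stands between two double bonds, one to N7 and one to a terminal nitrogen with one hydrogen. C3 bears no oxygen in the reactant.

Which bonds change? The C1-O8 bond breaks and O8-C3 forms in the same step. N7-C3 drops to a single bond, and C1-N7 rises to a double bond.

What is new in the product? C3 now bears the methoxy group and an imine nitrogen, and C1 stands between two double bonds. The hydrogen on the imine nitrogen is drawn on the same side of its double bond as N7, whereas the reactant has it drawn across from N7.

In this class one molecule passes through the saddle point; its barriers here are measured from the minimum at the reactant end of the path, at B3LYP-D3(BJ)/def2-SVP, on that level's own geometries and harmonic frequencies, the gas ideal at 1 atm, 298.15 K. Zero-point energy, thermal enthalpy and entropy all change on the way up; the first two changes, and minus the temperature times the third, make the electronic barrier a free energy of activation. The electronic barrier of this step, 38.5 kcal/mol, becomes 37.6 kcal/mol in free energy: the correction amounts to -0.9 kcal/mol. The class is counted over 66 steps: their median correction is -1.5 kcal/mol, and four in five of them fall between -2.9 kcal/mol and -0.5 kcal/mol; the step told here lies inside that range. A margin of 1.4 kcal/mol around the electronic barrier less 1.5 kcal/mol took in at least four in five of these steps: keep it for a further step. Tried on this step: 38.5 kcal/mol with 1.5 kcal/mol taken off comes to 37.0 kcal/mol; the calculation gives 37.6 kcal/mol: 0.6 kcal/mol off, inside the margin.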